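Question: for the rearrangement `CS[C:5]([CH2:1][CH2:7][CH:8]=[CH2:4])=[CH2:6]>>CS[C:5](=[CH2:1])[CH2:6][CH2:4][CH:8]=[CH2:7]`, what number is meant by the barrier, and how does that number depend on the kind of energy in which it is quoted?

Answer. One bond has to be made and one has to go: C4-C6 forms between the two methylene ends of the chain, and C7-C1 breaks in the middle of it. Along with this, C8-C7 rises to a double bond and C1-C5 rises to a double bond, while C4-C8 drops to a single bond and C5-C6 drops to a single bond. The six reacting atoms C1, C5, C6, C4, C8 and C7 close a ring at the transition state, and its shape is a boat. The methylthio group stays on C5 throughout. Written without labels, reactant and product are the same molecule, `C=CCCC(=C)SC`. How high is the saddle point, and which of the usual corrections move it?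

A convention comes before any number: what follows is electronic energy at ωB97M-V/def2-TZVP on geometries from B3LYP-D3(BJ)/def2-SVP in the gas phase wherever nothing else is named, with each barrier counted from the reactant at its lowest located minimum. For the bare climb the calculation gives a barrier of 44.6 kcal/mol in electronic energy above the reactant at its lowest located minimum at ωB97M-V/def2-TZVP//B3LYP-D3(BJ)/def2-SVP in the gas phase.

The vibrations of reactant and saddle point are taken in next. By the calculation, going from electronic energy to electronic energy with zero-point energy lowers the barrier by 1.1 kcal/mol. With the thermal terms added, going from electronic energy to enthalpy lowers the barrier by 1.8 kcal/mol. The entropy term then enters, and the calculation finds that going from electronic energy to free energy (harmonic, 1 atm) moves the barrier by 0.8 kcal/mol, which counts as about the same.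

How are the softest vibrations to be counted in that entropy? In the treatment after Grimme, the entropy of each vibration is placed between that of a harmonic oscillator and that of a free rotor, nearer to the rotor the softer the vibration is, while zero-point energy and enthalpy remain harmonic. Treated in this way, going from electronic energy to free energy (low modes after Grimme, 1 atm) moves the barrier by 0.0 kcal/mol, which counts as about the same.

What remains is the standard state. One molecule goes in and one molecule comes out. With the change of standard state, the calculation gives a barrier of 44.6 kcal/mol in free energy (low modes after Grimme, 1 M) above the reactant at its lowest located minimum at ωB97M-V/def2-TZVP//B3LYP-D3(BJ)/def2-SVP in the gas phase.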